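The two reactions are `C[C:7](=[C:3]=O)[CH2:1][C:9](=O)O>>C[C:7]([C:3](=O)[C:9](=O)O)=[CH2:1]` and `C[C:7](=[C:3]=O)[CH:1](N)[C:9](=O)O>>C/[C:7]([C:3](=O)[C:9](=O)O)=[CH:1]/N`. In each reactant a ketene unit, made of C7 and C3 with its terminal oxygen, carries a methyl group on C7, and C7 is also bonded to C1. C1 bears the carboxyl group through C9. Between reactant and product C1-C9 breaks and C9-C3 forms, while C1-C7 rises to a double bond and C7-C3 drops to a single bond. The four reacting atoms make up a ring of four atoms at the saddle point. In the product C3 is a ketone carbon with the carboxyl group beside it. The one change between the members sits directly on C1, an atom whose bond to C9 breaks: the hydrogen member has a second hydrogen there, the amino member an amino group.

From the structures the forecaster reasoned that the carboxyl carbon would take the bonding pair with it toward the ketene carbon. C1 was expected to become short of electrons and cation-like as its bond to C9 lengthened. The forecaster argued that the nitrogen lone pair of an amino group could feed into that emptying orbital and spread the positive character onto nitrogen. A hydrogen in the same place would give no such help. The forecaster also thought that the alkene of the amino product, conjugated with the new ketone, should be stabilised, and that part of this would be felt at the transition state.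

For the energies, barriers are counted from the reactant as the data set optimised it on its own; unless something else is named they are given in electronic energy, in the gas phase, at B3LYP-D3/TZVP. The energies are the RGD1 data set's own, at B3LYP-D3/TZVP; the set assigned each saddle point to its reaction with a trained classifier and reports no path followed from any of them at a DFT level; bond orders and charges are ours, at B3LYP-D3(BJ)/def2-SVP on the data set's geometries. The calculation gives the effect of the change on C1 directly: the barrier in electronic energy at B3LYP-D3/TZVP in the gas phase (above the reactant as the data set optimised it on its own) of the amino member lies 26.5 kcal/mol below that of the hydrogen member. On which member has which barrier: the blind forecast that the amino member would have the lower barrier holds: the barrier in electronic energy at B3LYP-D3/TZVP in the gas phase (above the reactant as the data set optimised it on its own) for the hydrogen member, 72.7 kcal/mol, is higher than that for the amino member, 46.2 kcal/mol. On the size of the gap: the blind forecast of 7.0 kcal/mol for the gap by which the amino member would lie below the other, both barriers taken in electronic energy at B3LYP-D3/TZVP in the gas phase (above the reactant as the data set optimised it on its own), came out 19.5 kcal/mol too small.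

The two saddle points can now be set side by side; here bond orders are Wiberg bond orders in the IAO basis and charges are IAO charges, at B3LYP-D3(BJ)/def2-SVP on the data set's geometries. The amino group stands on C1. The bond to ask about next is C1-C9, and the calculation finds that the share of its change in bond order that C1-C9 has made at the transition state of the hydrogen member, 57%, is smaller than that at the transition state of the amino member, 65%. For the position of the saddle point between the two sides, the transition state is central in both members. The charge on C1 is the quantity that the reasoning about a cation-like carbon concerns, and by the calculation the charge on C1 at the transition state of the hydrogen member, -0.20 e, is more negative than that at the transition state of the amino member, 0.08 e. Away from C1, the calculation finds that the two members are about the same in the share of its change in bond order that C9-C3 has made and the charge on C3, all at the transition state. For the two sides of the step, the calculation finds that the reaction energy in electronic energy at B3LYP-D3/TZVP in the gas phase (between the molecules of the two sides, each as the data set optimised it on its own) for the amino member, -15.8 kcal/mol, is lower than that for the hydrogen member, 3.1 kcal/mol. There remains the migrating carbon C9. What charge does it carry at the transition state, and does that charge go along with the barrier?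

In this pair the lower barrier in electronic energy at B3LYP-D3/TZVP in the gas phase goes with the less positive charge on C9 at the transition state.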